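Which bonds are new and which are gone between the two sides of the step `[CH:2]#[N+:1][CH2-:5].COCC[C:7]#[CH:8]>>COCC[C:7]1=[CH:8][CH:2]=[N:1][CH2:5]1`?

As drawn, from left to right, this step is a 1,3-dipolar cycloaddition of a nitrile ylide to an alkyne.

On the left, hydrogen is the only substituent at both reacting ends of the nitrile ylide `[CH:2]#[N+:1][CH2-:5]`: C2 carries one hydrogen and C5 carries two. N1 bears the positive formal charge and C5 the negative one. The alkyne `COCC[C:7]#[CH:8]` is terminal: C8 carries one hydrogen and C7 carries a methoxyethyl chain. On the right stands a single neutral molecule, `COCC[C:7]1=[CH:8][CH:2]=[N:1][CH2:5]1`, with a five-membered ring made of C7, C8, C2, N1 and C5. Two bonds form. C2-C8 joins the CH end of the ylide to the hydrogen-bearing carbon of the alkyne. C5-C7 joins the methylene carbon to the chain-bearing carbon. No bond breaks as drawn. C8-C7 is drawn triple on the left and double on the right. The carbon-nitrogen bond at C2 is likewise drawn triple on the left and double on the right.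

Everything here is at B3LYP-D3(BJ)/def2-SVP in the gas phase, the geometries and harmonic frequencies too; a reaction energy here is the product side's energy less the reactant side's, taken between the separate, relaxed molecules of the two sides; in this class two molecules become one. This step's reaction energy is -93.7 kcal/mol in electronic energy and -87.1 kcal/mol with zero-point energy: a correction of +6.6 kcal/mol. The correction is a change in zero-point energy, the energy that every vibration keeps even at absolute zero: one molecule made from two has more vibrations than the two had together. For the 22,029 computed steps of whatever class in which two molecules become one, the largest with 28 non-hydrogen atoms, the corrections centre on a median of +4.5 kcal/mol, with four in five between +3.4 kcal/mol and +5.6 kcal/mol; without a class to go by, the estimate is the electronic reaction energy plus 4.5 kcal/mol, give or take 1.1 kcal/mol. That count is mostly of cycloadditions, though, and a whole class of any kind can lie outside its margin. For the 296 steps counted in this class alone the correction has a median of +5.7 kcal/mol and spans +5.4 kcal/mol to +6.4 kcal/mol in four cases of five; the step told here stands over that range. To estimate the reaction energy with zero-point energy of a further step of this class, add 5.7 kcal/mol to its electronic reaction energy and allow 0.7 kcal/mol, that range's farthest reach from its median; what the margin covers is the correction's spread, not the error of a reaction energy. On this step the coarser rule gives -89.2 kcal/mol against -87.1 kcal/mol computed: 2.1 kcal/mol apart, outside the coarser rule's margin of 1.1 kcal/mol. The class's rule, worked likewise: -93.7 kcal/mol plus 5.7 kcal/mol gives -88.0 kcal/mol, 0.9 kcal/mol from the computed -87.1 kcal/mol, outside the class's margin of 0.7 kcal/mol; the nearer estimate is the class's.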